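Here is the reaction as drawn for one member: `C[CH:4]=[N+:5]=[N-:1].COC[C:7]#[C:6]C>>COC[C:7]1=[C:6](C)[N:1]=[N:5][C@H:4]1C`. Two bonds have to be made, C4-C7 and N1-C6. No link between two atoms has to be cut outright. What gives way is bond order: C4-N5 drops to a single bond, and C7-C6 drops to a double bond. N5 stays joined to N1 throughout. Follow the new ring around: C4 to N5, N5 to N1, N1 to C6, C6 to C7, and C7 back to C4. That makes a ring of five atoms. The calculation treats the change as one step, and at its transition state the reacting atoms form a ring of five atoms.

The diazo chain runs C4, N5, N1, with a formal positive charge on N5 and a formal negative charge on N1 as drawn. In the product both formal charges are gone. The alkyne `C[C:6]#[C:7]COC` is the same in all four members. C6 carries a methyl group and C7 carries a methoxymethyl group. These two carbons each end up with one new bond: C7 to C4, and C6 to N1. The atom labels stay the same from member to member.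

What changes is the group on C4. That carbon is itself a reacting atom, so the varied group stands directly on the ring being made. The methyl member starts from `C[CH:4]=[N+:5]=[N-:1]`, the methoxycarbonyl member from `COC(=O)[CH:4]=[N+:5]=[N-:1]`, the acetyl member from `CC(=O)[CH:4]=[N+:5]=[N-:1]`, and the hydrogen member from `[CH2:4]=[N+:5]=[N-:1]`. As drawn, they fall into three groups. The hydrogen member has two hydrogens on C4, and its product `COC[C:7]1=[C:6](C)[N:1]=[N:5][CH2:4]1` has a ring methylene at that place. The methyl member has one saturated carbon on C4, beside one hydrogen. The methoxycarbonyl member and the acetyl member both put a carbonyl carbon on C4, and they differ in what that carbon carries beyond its oxygen: a methoxy group in the one, a methyl group in the other. In both of these, the carbonyl group on C4 is s-trans at the transition state. In every product the group on C4 ends up on a ring carbon bonded to N5 and to C7.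

Three things are open. How high is the climb from the two separate molecules to the transition state, for each group on C4? Does that height move with any other quantity from the calculation? And how far have the two new bonds come by the time the top is reached?

For the energies, what follows is electronic energy at ωB97M-V/def2-TZVP on geometries from B3LYP-D3(BJ)/def2-SVP in the gas phase, with each barrier counted from the separated molecules, wherever nothing else is named.

Start with the methyl member beside the methoxycarbonyl member: the barrier in electronic energy above the separated molecules at ωB97M-V/def2-TZVP//B3LYP-D3(BJ)/def2-SVP in the gas phase for the methoxycarbonyl member, 19.8 kcal/mol, is higher than that for the methyl member, 13.4 kcal/mol. The remaining two make the second pair: the barrier in electronic energy above the separated molecules at ωB97M-V/def2-TZVP//B3LYP-D3(BJ)/def2-SVP in the gas phase for the acetyl member, 18.8 kcal/mol, is higher than that for the hydrogen member, 16.4 kcal/mol. The series covers a range of 6.4 kcal/mol between the lowest and the highest value of the barrier in electronic energy above the separated molecules at ωB97M-V/def2-TZVP//B3LYP-D3(BJ)/def2-SVP in the gas phase in the series.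

Does the reaction energy go along with the barrier here? In rising order of the reaction energy in electronic energy between the separate, relaxed molecules of the two sides at ωB97M-V/def2-TZVP//B3LYP-D3(BJ)/def2-SVP in the gas phase: the methyl member, -59.5 kcal/mol; the hydrogen member, -57.3 kcal/mol; the methoxycarbonyl member, -50.2 kcal/mol, and the acetyl member, -50.1 kcal/mol, about the same. Among the four members, in every pair that differs in both, the lower barrier in electronic energy above the separated molecules at ωB97M-V/def2-TZVP//B3LYP-D3(BJ)/def2-SVP in the gas phase goes with the lower reaction energy between the separate, relaxed molecules of the two sides.

Now to the transition state itself. Before any bond order or charge comes up, a word on how they are counted: the charges are IAO charges and the bond orders are of Wiberg's kind, in the IAO basis, at B3LYP-D3(BJ)/def2-SVP. As for where on the path the top stands, the transition state is early in all four members.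

How far has each new bond come in each member? Start with the hydrogen member. C4-C7 has covered 29% of the way to its product bond order at the transition state of the hydrogen member, and N1-C6 has covered 22% of the way to its product bond order. The methyl member comes next. C4-C7 has covered 28% of the way to its product bond order at the transition state of the methyl member, and N1-C6 has covered 22% of the way to its product bond order. Then the acetyl member. C4-C7 has covered 29% of the way to its product bond order at the transition state of the acetyl member, and N1-C6 has covered 26% of the way to its product bond order. At the transition state of the acetyl member, C4-C7 and N1-C6 are about equally far along. The methoxycarbonyl member remains. C4-C7 has covered 29% of the way to its product bond order at the transition state of the methoxycarbonyl member, and N1-C6 has covered 27% of the way to its product bond order. Here too, at the transition state of the methoxycarbonyl member, C4-C7 and N1-C6 are about equally far along.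

Does the charge on C4 go along with the barrier? In rising order of the charge on C4 at the transition state: the hydrogen member, -0.28 e; the methoxycarbonyl member, -0.18 e, and the acetyl member, -0.17 e, about the same; the methyl member, -0.12 e. Among the four members, in three of the five pairs that differ in both, the lower barrier in electronic energy above the separated molecules at ωB97M-V/def2-TZVP//B3LYP-D3(BJ)/def2-SVP in the gas phase goes with the less negative charge on C4 at the transition state, in the other two with the more negative: the two do not go one way together.

Now the charge on N1, at the other end of the diazo chain. In rising order of the charge on N1 at the transition state: the methyl member, -0.12 e, and the hydrogen member, -0.11 e, about the same; the acetyl member, -0.08 e, and the methoxycarbonyl member, -0.06 e, about the same.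

Last come the plain distances between the atoms that are about to bond. The optimised structures show C4-C7 at 2.24 Å at the transition state of the hydrogen member and C4-C7 at 2.27 Å at the transition state of the methyl member. Beside these stand C4-C7 at 2.27 Å at the transition state of the acetyl member and C4-C7 at 2.27 Å at the transition state of the methoxycarbonyl member.

Does the N1-C6 distance go along with the barrier? In rising order of the length of N1-C6 at the transition state: the acetyl member, 2.22 Å, and the methoxycarbonyl member, 2.22 Å, about the same; the methyl member, 2.34 Å, and the hydrogen member, 2.37 Å, about the same. Among the four members, in every pair that differs in both, the lower barrier in electronic energy above the separated molecules at ωB97M-V/def2-TZVP//B3LYP-D3(BJ)/def2-SVP in the gas phase goes with the longer N1-C6 distance at the transition state; in one further pair the barrier differs though that distance does not.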